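You ask: when people quote the barrier of this step, which number do they mean?

Let us begin with the drawing, `C=C[N:9]=[N+:2]=[N-:6].C[C:5]#[C:8]C(F)F>>C=C[n:9]1[n:2][n:6][c:5](C)[c:8]1C(F)F`. A vinyl group sits on N9 of the azide, N2 stands in the middle of the chain and N6 is the terminal nitrogen. On the alkyne, C5 carries a methyl group and C8 carries a difluoromethyl group. Two bonds form, N9-C8 and N6-C5. The product holds a five-membered ring of three nitrogens and two carbons. In that ring the vinyl group on N9 and the difluoromethyl group on C8 stand on neighbouring atoms. The step drawn here, read from left to right, is a 1,3-dipolar cycloaddition of an azide to an alkyne.

What would one look for in these structures? The forecaster reasoned that the vinyl group would ease the addition slightly. It reasoned that the difluoromethyl group would polarise the triple bond and lower the alkyne's empty orbital. The forecaster argued that substitution at both alkyne ends would raise the barrier somewhat. From these effects the forecaster inferred a value for the barrier above the complex of the partners. For the reaction energy the forecaster expected a strongly negative value because two pi bonds would give way to two new sigma bonds and a new ring would form.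

Now for a number, and first its terms: unless the sentence names something else, read every energy as electronic energy at ωB97M-V/def2-TZVP on geometries from B3LYP-D3(BJ)/def2-SVP in the gas phase and every barrier as measured from the complex of the two partners. The calculation finds a barrier of 23.6 kcal/mol above the complex of the two partners, in electronic energy at ωB97M-V/def2-TZVP//B3LYP-D3(BJ)/def2-SVP in the gas phase. The blind forecast of 23.0 kcal/mol for the barrier in electronic energy above the complex of the two partners at ωB97M-V/def2-TZVP//B3LYP-D3(BJ)/def2-SVP in the gas phase turned out 0.6 kcal/mol too low, which counts as a hit.

That is one number for one saddle point, and the kind of energy is the first thing we can vary. Zero-point energy is the vibrational energy that a molecule keeps even in its lowest vibrational state. Including it leaves a barrier of 23.7 kcal/mol above the complex of the two partners, in electronic energy with zero-point energy at ωB97M-V/def2-TZVP//B3LYP-D3(BJ)/def2-SVP in the gas phase. Enthalpy comes next, with a barrier of 22.7 kcal/mol above the complex of the two partners, in enthalpy at ωB97M-V/def2-TZVP//B3LYP-D3(BJ)/def2-SVP in the gas phase. The harmonic treatment then yields a barrier of 26.4 kcal/mol above the complex of the two partners, in free energy (harmonic, 1 atm) at ωB97M-V/def2-TZVP//B3LYP-D3(BJ)/def2-SVP in the gas phase. Changing the treatment of the low modes brings a barrier of 25.3 kcal/mol above the complex of the two partners, in free energy (low modes after Grimme, 1 atm) at ωB97M-V/def2-TZVP//B3LYP-D3(BJ)/def2-SVP in the gas phase. The standard state is the remaining term of this kind. Its change brings a barrier of 26.4 kcal/mol above the complex of the two partners, in free energy (harmonic, 1 M) at ωB97M-V/def2-TZVP//B3LYP-D3(BJ)/def2-SVP in the gas phase. With the low modes treated the other way, we have a barrier of 25.3 kcal/mol above the complex of the two partners, in free energy (low modes after Grimme, 1 M) at ωB97M-V/def2-TZVP//B3LYP-D3(BJ)/def2-SVP in the gas phase.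

Next, keep the geometries and change the method: on the geometries optimised at B3LYP-D3(BJ)/def2-SVP, the saddle point's and those of the minima on both sides, the barrier in electronic energy above the complex of the two partners in the gas phase comes to 19.0 kcal/mol at B3LYP-D3(BJ)/def2-SVP, 19.3 kcal/mol at B3LYP/6-31G(d), 18.5 kcal/mol at PBE0-D3(BJ)/def2-SVP and 23.6 kcal/mol at ωB97M-V/def2-TZVP. Two of these can be set against the result from the optimisation itself. Going from B3LYP-D3(BJ)/def2-SVP to B3LYP/6-31G(d)//B3LYP-D3(BJ)/def2-SVP, in electronic energy in the gas phase, moves the barrier, counted from the complex of the two partners, by 0.3 kcal/mol: the two values count as about the same. Going from B3LYP-D3(BJ)/def2-SVP to PBE0-D3(BJ)/def2-SVP//B3LYP-D3(BJ)/def2-SVP, in electronic energy in the gas phase, moves the barrier, counted from the complex of the two partners, by 0.5 kcal/mol: the two values count as about the same.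

The medium is the remaining thing to vary. The barrier, counted from the complex of the two partners, rises by 1.1 kcal/mol on the way from the gas phase into a conductor-like polarizable continuum model of acetonitrile, at B3LYP-D3(BJ)/def2-SVP, in electronic energy. The barrier, counted from the complex of the two partners, moves by 0.8 kcal/mol on the way from the gas phase into the SMD (solvation model based on density) continuum model of acetonitrile, at B3LYP-D3(BJ)/def2-SVP, in electronic energy: the two values count as about the same. The barrier, counted from the complex of the two partners, moves by 0.6 kcal/mol on the way from the gas phase into a conductor-like polarizable continuum model of toluene, at B3LYP-D3(BJ)/def2-SVP, in electronic energy: the two values count as about the same. The barrier, counted from the complex of the two partners, moves by 0.2 kcal/mol on the way from the gas phase into the SMD (solvation model based on density) continuum model of toluene, at B3LYP-D3(BJ)/def2-SVP, in electronic energy: the two values count as about the same.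

Where does the step lead? The path shows a -64.8 kcal/mol reaction energy between the minima at the two ends of the path, in electronic energy at B3LYP-D3(BJ)/def2-SVP in the gas phase. The calculation also has a -66.3 kcal/mol reaction energy between the minima at the two ends of the path, in electronic energy at ωB97M-V/def2-TZVP//B3LYP-D3(BJ)/def2-SVP in the gas phase. The blind forecast of -60.0 kcal/mol for the reaction energy in electronic energy between the minima at the two ends of the path at ωB97M-V/def2-TZVP//B3LYP-D3(BJ)/def2-SVP in the gas phase turned out 6.3 kcal/mol too high.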